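`Brc1ccc([C:9](/[CH:2]=[CH:8]\[CH3:5])=[O:3])cc1>>Brc1ccc(/[C:9](=[CH:2]/[CH:8]=[CH2:5])[OH:3])cc1`

`COc1ccc([C:9](/[CH:2]=[CH:8]\[CH3:5])=[O:3])cc1>>COc1ccc(/[C:9](=[CH:2]/[CH:8]=[CH2:5])[OH:3])cc1`

The pair shown is made of two reactions of a single class: each time, from left to right as drawn, a [1,5] sigmatropic shift of hydrogen from a methyl group, cis to the carbonyl group, to the oxygen of an enone or enal, giving a dienol.

Both reactions share one reacting chain, O3, C9, C2, C8 and C5, with H5 on C5 on the left-hand side. The left-hand side of the 4-bromophenyl member and that of the 4-methoxyphenyl member are each an aryl ketone: O3 is the carbonyl oxygen on C9, C2 and C8 carry the carbon-carbon double bond, and C5 is the methyl group. The right-hand side of each member is a dienol, with a hydroxyl group on C9 and a methylene end at C5. In both members the right-hand side has a new H5-O3 bond, and the H5-C5 bond is gone. C5-C8 rises to a double bond, and so does C2-C9. C8-C2 drops to a single bond, and so does C9-O3. The one group that is changed is the aryl group on C9: 4-bromophenyl in the 4-bromophenyl member, 4-methoxyphenyl in the 4-methoxyphenyl member. On each side of both reactions this group sits directly on C9, an atom whose bonds change. The bromine atom or the methoxy group stands further off, on the ring carbon opposite the one joined to C9.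

For both members the reaction energy is taken between the reactant and the product, each at its lowest located minimum, right-hand side less left-hand side; the reaction energies compared come from the single level B3LYP-D3(BJ)/def2-SVP, for the gas phase; lower means more negative or less positive, and a lower member is named only where the two differ by more than 1.0 kcal/mol; neither kind of energy has structures of its own: structures and harmonic frequencies are those of B3LYP-D3(BJ)/def2-SVP; in the free energies the temperature is 298.15 K and each molecule is an ideal gas at 1 atm. In electronic energy, 9.8 kcal/mol is computed as the reaction energy of the 4-bromophenyl member, 10.7 kcal/mol as that of the 4-methoxyphenyl member; neither is named as the lower, since 0.9 kcal/mol is too close to call. Taken in free energy, the reaction energy is 10.4 kcal/mol in the 4-bromophenyl member's case and 11.6 kcal/mol in the 4-methoxyphenyl member's: the 4-bromophenyl member is lower in reaction energy by 1.2 kcal/mol. Subtracting the 4-bromophenyl member's reaction energy from the 4-methoxyphenyl member's gives the energy of a formal exchange: the 4-methoxyphenyl member's reaction forwards, the 4-bromophenyl member's backwards. The 4-bromophenyl member's reaction energy shifts by +0.6 kcal/mol between electronic energy and free energy; the 4-methoxyphenyl member's shifts by +0.9 kcal/mol; the difference was +0.9 kcal/mol and becomes +1.2 kcal/mol: a change of 0.3 kcal/mol. In this class, where 148 pairs of 120 reactions are counted, one reaction energy shifts by 1.3 kcal/mol and a pair's difference by 0.3 kcal/mol (median sizes); in eight pairs out of ten the difference changes by 0.5 kcal/mol at most; ranking is possible in electronic energy for 89 pairs: in free energy the ranking comes out the same in 77, opposite in none, too close to call in 12; the pairs counted for the class include this pair. Given a further pair from this class, no correction is applied: the difference in electronic energy is taken over in free energy, and eight times out of ten that misses by 0.5 kcal/mol or less; of the 89 ranked pairs the ranking survives in 77; one reaction energy alone shifts by 1.3 kcal/mol in the median, at least double the 0.3 kcal/mol of a difference; the counts compare one setting with the other and give no verdict on the harmonic treatment. For this pair the rule is off by 0.3 kcal/mol, a miss within the 0.5 kcal/mol that covers eight pairs in ten; in electronic energy no lower member can be named, while in free energy the 4-bromophenyl member lies lower.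

How often such an estimate holds was counted on some computed cases of the class; for further cases it may hold less often.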